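`C/[CH:2]=[N+:1](/C)[O-:6].COC(=O)C[C:3]#[CH:8]>>COC(=O)C[C:3]1=[CH:8][C@H:2](C)[N:1](C)[O:6]1`

`C=C/[CH:2]=[N+:1](/C)[O-:6].COC(=O)C[C:3]#[CH:8]>>C=C[C@@H:2]1[N:1](C)[O:6][C:3](CC(=O)OC)=[CH:8]1`

One class holds both reactions shown: taken from left to right as drawn, either one is a 1,3-dipolar cycloaddition of a nitrone to an alkyne.

One group is all that separates the two reactions: the methyl member has a methyl group on C2 where the vinyl member has a vinyl group. On the left-hand side of each reaction stand two molecules. One is a nitrone, with a double bond C2-N1, a positive formal charge on N1 and a negative one on O6, which is singly bonded to N1. The other, in both members, is a terminal alkyne with a triple bond C3-C8; C8 bears hydrogen, and C3 bears a methylene group that carries a methyl ester. On the right-hand side of each stands one molecule with a ring of five atoms: O6, C3, C8, C2 and N1. It has two bonds that the left-hand side lacks, C2-C8 and O6-C3. C2-N1 drops to a single bond, C3-C8 is a double bond there, and the formal charges on N1 and O6 are gone. No pair of atoms bonded on the left-hand side is unbonded on the right-hand side. The changed group sits directly on C2, an atom whose bonds change, on both sides: on the double-bonded carbon of the nitrone at the left, and on the ring carbon between N1 and C8 at the right.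

Lower means more negative or less positive, and a lower member is named only where the two differ by more than 1.0 kcal/mol; one definition serves both members: right-hand side less left-hand side, taken between the separate, relaxed molecules of the two sides; the same structures, those optimised at B3LYP-D3(BJ)/def2-SVP, are used at both levels; neither the kind of energy nor the medium changes: each number is an electronic reaction energy in the gas phase.

At B3LYP-D3(BJ)/def2-SVP the methyl member shows a reaction energy of -51.3 kcal/mol, the vinyl member one of -45.3 kcal/mol; the two differ by 6.0 kcal/mol, with the methyl member the lower.

At ωB97M-V/def2-TZVP, -51.9 kcal/mol is computed as the reaction energy of the methyl member, -48.8 kcal/mol as that of the vinyl member; the difference comes to 3.1 kcal/mol, and the lower value belongs to the methyl member.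

On paper, the vinyl member's reaction forwards and the methyl member's backwards add up to an exchange, whose energy is the vinyl member's reaction energy less the methyl member's.

Putting ωB97M-V/def2-TZVP in place of B3LYP-D3(BJ)/def2-SVP shifts the methyl member's reaction energy by -0.6 kcal/mol and the vinyl member's by -3.5 kcal/mol: the difference goes from +6.0 kcal/mol to +3.1 kcal/mol, a change of 2.9 kcal/mol.

For this class the count runs over 293 pairs, which draw on 297 reactions: the median shift of a reaction energy is 0.9 kcal/mol in size, the median change of a difference 0.7 kcal/mol; eight in ten differences change by 1.9 kcal/mol or less; 188 pairs can be ranked at B3LYP-D3(BJ)/def2-SVP, and at ωB97M-V/def2-TZVP the ranking is unchanged in 174, reversed in none and lost, as too close, in 14; that count includes this pair.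

For one more pair from the class, take the difference as it stands at B3LYP-D3(BJ)/def2-SVP and use that value at ωB97M-V/def2-TZVP: eight pairs out of ten stay within 1.9 kcal/mol; of the 188 ranked pairs the ranking survives in 174; single reaction energies are shifted more, but less than twice as much: 0.9 kcal/mol against 0.7 kcal/mol in the median; whether either level is right in itself, these counts do not say.

In this pair the difference changes by 2.9 kcal/mol, outside the rule's 1.9 kcal/mol; at B3LYP-D3(BJ)/def2-SVP as at ωB97M-V/def2-TZVP, the lower reaction energy belongs to the methyl member.

How often such an estimate holds was counted on some computed cases of the class; for further cases it may hold less often.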